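`O[C:2]([OH:7])=[CH:5]C[CH:1]=[O:6].[CH4:4]`

At the saddle point of this step the bonds change in a ring of eight atoms: C1, C4, H4, C5, C2, O7, H7 and O6, closed by the link from O6 back to C1. The reactants are `[O:6]=[CH:1]C[CH:5]=[C:2](O)[OH:7]`, with an aldehyde group at C1 and a carbon-carbon double bond C5-C2 that carries two hydroxyl groups on C2, and methane, `[CH4:4]`. The product is `[CH3:4][CH:1]([OH:6])C[CH2:5][C:2](=[O:7])O`. Three bonds form: C1-C4 joins the methane carbon to the aldehyde carbon, C5-H4 puts a methane hydrogen on C5, and O6-H7 gives the aldehyde oxygen a hydrogen. Two bonds break: C4-H4 in methane and O7-H7 in one hydroxyl group on C2. C1-O6 drops to a single bond, C2-O7 rises to a double bond, and C5-C2 drops to a single bond. C2 ends up in a carboxylic acid group, and C1 ends up bearing a hydroxyl group and a methyl group.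

The saddle point and the minima on both sides were optimised at B3LYP-D3(BJ)/def2-SVP in the gas phase; every other level here is a single point on those structures. How high is the barrier at the level of the optimisation? What does each single-point level give for it, and by how much does that figure differ? Unless something else is named, an energy here is an electronic energy at B3LYP-D3(BJ)/def2-SVP in the gas phase, and a barrier is counted from the separated molecules. The calculation starts from a barrier in electronic energy above the separated molecules at B3LYP-D3(BJ)/def2-SVP in the gas phase that comes to 47.3 kcal/mol. The single points begin with the one on the same basis set, which yields a barrier in electronic energy above the separated molecules at B3LYP/def2-SVP//B3LYP-D3(BJ)/def2-SVP in the gas phase that comes to 52.5 kcal/mol. In electronic energy in the gas phase, the change from B3LYP-D3(BJ)/def2-SVP to B3LYP/def2-SVP//B3LYP-D3(BJ)/def2-SVP raises the barrier, counted from the separated molecules, by 5.2 kcal/mol. The two remaining levels share one basis set. Of these, M06-2X/def2-TZVP is taken up next, and the single point delivers a barrier in electronic energy above the separated molecules at M06-2X/def2-TZVP//B3LYP-D3(BJ)/def2-SVP in the gas phase that comes to 52.7 kcal/mol. In electronic energy in the gas phase, the change from B3LYP-D3(BJ)/def2-SVP to M06-2X/def2-TZVP//B3LYP-D3(BJ)/def2-SVP raises the barrier, counted from the separated molecules, by 5.4 kcal/mol. The last single point, at ωB97M-V/def2-TZVP, gives a barrier in electronic energy above the separated molecules at ωB97M-V/def2-TZVP//B3LYP-D3(BJ)/def2-SVP in the gas phase that comes to 52.5 kcal/mol. In electronic energy in the gas phase, the change from B3LYP-D3(BJ)/def2-SVP to ωB97M-V/def2-TZVP//B3LYP-D3(BJ)/def2-SVP raises the barrier, counted from the separated molecules, by 5.2 kcal/mol.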